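The forecaster could see the structures and the bonds that change. It could see no number from the calculation. I start from the same place.

The step as drawn runs `COc1cccc(/[CH:3]=[N+:5](/C)[O-:8])c1.FC(F)(F)[C:2]#[CH:6]>>COc1cccc([C@H:3]2[N:5](C)[O:8][C:2](C(F)(F)F)=[CH:6]2)c1`.

The step drawn here, read from left to right, is a 1,3-dipolar cycloaddition of a nitrone to an alkyne.

Partner A is `COc1cccc(/[CH:3]=[N+:5](/C)[O-:8])c1`, which bears C3, N5 and O8, and partner B is `[CH:6]#[C:2]C(F)(F)F`, which bears C2 and C6.

I read the drawing before anything else. C3 carries a hydrogen and the aryl ring. That ring has a methoxy group in the meta position. C3 is double-bonded to N5. N5 bears the formal positive charge and a methyl group. O8 sits on N5 and bears the formal negative charge. On the other partner, C2 and C6 are joined by a triple bond. C2 carries the trifluoromethyl group. C6 carries a hydrogen.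

Now the bonds. Two bonds form: C3-C6 and O8-C2. C3-N5 drops to a single bond. In the product, C2 and C6 share a double bond. The product ring has five members: C3, N5, O8, C2 and C6. That much is plain from the drawing, and I commit to it.

Next comes the forecaster's reasoning. I add no estimate of mine. The forecaster reasoned that the trifluoromethyl group would make the alkyne strongly electron poor. It thought C6 would be the more electrophilic alkyne carbon. It thought C2 would be less willing to accept the oxygen. It mistook C3 for the more nucleophilic end of the dipole, which in a nitrone is the oxygen. The forecaster concluded that the carbon-carbon bond should be clearly shorter than the carbon-oxygen bond at the transition state. The forecaster guessed a distance for each of these two bonds.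

The barrier came next in its thinking. It expected the activated alkyne and the good donor to keep the barrier down. It thought the aryl conjugation would cost some energy once C3 pyramidalised. The forecaster guessed a figure for the barrier, counted from the complex of the two partners.

One question would remain, the look of the transition state. The forecaster pictured both forming bonds as still long. It concluded that the transition state would be central.

Now I turn to the calculation, and I begin with the carbon-carbon bond. The optimised saddle point has a C3-C6 distance of 2.21 Å at the transition state.

The forecast of 2.15 Å for C3-C6 proved 0.06 Å too short, which counts as a hit.

The carbon-oxygen bond comes next. The same structure shows an O8-C2 distance of 2.02 Å.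

The forecast of 2.45 Å for O8-C2 proved 0.43 Å too long.

I want the end point beside these. The finished ring has a C3-C6 distance of 1.52 Å at the product end of the path and an O8-C2 distance of 1.36 Å.

Distances alone leave me short of a picture, so I go to bond orders and charges. By bond order is meant the Wiberg bond order in the IAO basis, by charge the IAO charge, at B3LYP-D3(BJ)/def2-SVP.

The two new bonds come first. The bond order of C3-C6 at the transition state, 0.33, and that of O8-C2, 0.35, are about the same.

Then I check the bonds that were there at the start. The saddle point has C3-N5 with a bond order of 1.34 at the transition state, C6-C2 with a bond order of 2.45 and N5-O8 with a bond order of 1.21.

What about charge between the partners? Partner A has given up 0.11 e of charge at the transition state, and partner B has taken up 0.11 e of charge at the transition state.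

I check that atom by atom at two of the reacting centres. O8 carries -0.50 e on O8 at the reactant end of the path, and then -0.41 e on O8 at the transition state. C6 carries -0.15 e on C6 at the reactant end of the path, and then -0.22 e on C6 at the transition state.

How far along is the saddle point? C3-C6 has made 33% of its change in bond order. Likewise, O8-C2 has made 32% of its change in bond order. Taking both bonds at once, the two forming bonds have made 33% of their change in bond order on average.

The blind forecast that the transition state would be central does not hold: the transition state is early.

Is there anything between the two ends? The path has a single stage.

Only the energies remain. One convention covers them: unless something else is named, barriers are counted from the complex of the two partners and given in electronic energy, in the gas phase, at B3LYP-D3(BJ)/def2-TZVP//B3LYP-D3(BJ)/def2-SVP.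

I take the whole step before its climb. From end to end, the calculation gives a reaction energy of -35.4 kcal/mol at B3LYP-D3(BJ)/def2-TZVP//B3LYP-D3(BJ)/def2-SVP in the gas phase, in electronic energy, between the minima at the two ends of the path.

Now the last number, the height of the saddle point. The climb comes out as a barrier of 16.2 kcal/mol at B3LYP-D3(BJ)/def2-TZVP//B3LYP-D3(BJ)/def2-SVP in the gas phase, in electronic energy, above the complex of the two partners.

The blind forecast of 14.5 kcal/mol for the barrier in electronic energy above the complex of the two partners at B3LYP-D3(BJ)/def2-TZVP//B3LYP-D3(BJ)/def2-SVP in the gas phase proved 1.7 kcal/mol too low, which counts as a hit.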